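The groups at the reacting atoms can be read straight from `[H]/N=[CH:6]\[O:1][C:7](=O)O`: C6 is an imine carbon, joined by a double bond to a nitrogen that bears its own hydrogen, and it holds H6 as well as O1; C7, the carbon on the other side of O1, carries a carbonyl oxygen and a hydroxyl group. The whole step is drawn as `[H]/N=[CH:6]\[O:1][C:7](=O)O>>O=[CH:7]O.N=[C:6]=[O:1]`. A carbon-hydrogen bond forms, a carbon-hydrogen bond breaks, a carbon-oxygen bond breaks and a carbon-oxygen single bond becomes a double bond: this step and the other members of its class, steps that start from one molecule, taken from two public data sets and computed anew, share this pattern of bonds. Membership goes by the changing bonds and by which of them share an atom, not by what else the molecule bears; the largest member has 9 non-hydrogen atoms. The reactant is one open-chain molecule in which O1 bridges the imine carbon and a carbonic acid unit. Two molecules stand on the product side: formic acid, `O=[CH:7]O`, and isocyanic acid, `N=[C:6]=[O:1]`. Four bonds change between the named atoms. H6 is the one hydrogen that changes its partner: C6-H6 breaks and C7-H6 forms as a new bond. C7-O1 breaks, which severs the link between the two carbons, and C6-O1 rises to a double bond. At the saddle point, C6, H6, C7 and O1 form a ring of four atoms. New in the products: C7 bears the former H6 where O1 stood, and C6, now without hydrogen, bears its nitrogen and O1, each through a double bond. Both barriers count from the minimum at the reactant end of the path, at B3LYP-D3(BJ)/def2-SVP in the gas phase, with geometries and harmonic frequencies of that level; in this class one molecule passes through the saddle point. The zero-point energy is the vibrational energy left at absolute zero; the saddle point's share less the starting point's is added to the electronic barrier. -4.7 kcal/mol: that is the correction of this step, whose barrier is 77.8 kcal/mol in electronic energy and 73.1 kcal/mol with zero-point energy. Counted over 63 of the class's steps, the correction has a median of -4.3 kcal/mol; the middle four fifths reach from -5.5 kcal/mol to -3.4 kcal/mol; the step told here lies inside that range. To estimate a further step of this class, take 4.3 kcal/mol off its electronic barrier and expect to be within 1.2 kcal/mol, as for at least four in five counted steps. Here: 77.8 kcal/mol less 4.3 kcal/mol leaves 73.5 kcal/mol, against 73.1 kcal/mol computed: 0.4 kcal/mol apart, inside the margin.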